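On seeing `COC(=O)[C@@H]([C@@H](C)O)NC(=O)[C@@H](NC(=O)c1ccc(-[c:6]2[n:1][n:7][c:9]([n:5][n:3]2)C)cc1)CC(O)=O.[C@@H]12[CH:10]=[CH:8][C@H](CC2)C1>>O(C(=O)[C@@H]([C@@H](C)O)NC(=O)[C@H](CC(=O)O)NC(c1ccc([C@:6]23[C@@H:8]4[C@@H:10]([C@@H]5C[C@H]4CC5)[C@@:9](C)([N:7]=[N:1]3)[N:5]=[N:3]2)cc1)=O)C`, the forecaster thought first of an electron-poor ring meeting a bent alkene.

The ring of the substrate runs C6, N3, N5, C9, N7 and N1. C6 bears a benzene ring with an amide para to the tetrazine, and C9 bears a methyl group. The norbornene brings the double bond C8-C10. Two bonds form, C6-C8 and C9-C10, and in the product C8-C10 is drawn as a single bond. In the product N3-N5 and N7-N1 are drawn as double bonds, and C6 and C9 are the two bridgeheads of the bicycle. Read left to right, the step is a cycloaddition of an alkene to a tetrazine, as far as the bicycle that still holds nitrogen.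

The forecaster reasoned that the tetrazine would offer a low-lying empty orbital. It thought the bent alkene would offer a raised filled orbital and pay little to pyramidalise. Both points should make the barrier low. The forecaster judged that neither ring substituent would activate the tetrazine strongly. It thought the methyl group on C9 would donate a little. The forecaster argued that the aryl group on C6 would lose its conjugation with the ring as C6 pyramidalised. It concluded that this tetrazine would be less reactive than the parent ring. The forecaster assumed that attraction between the partners in the gas phase would help the energy of the transition state. The large side chain was thought to be too remote to contribute much.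

For the geometry, the forecaster inferred that a low barrier would go with an early transition state. Both forming bonds should be long there. It reasoned that the substituents would differ only modestly, so the two lengths should stay close. The forecaster thought the amide on the aryl group would make C6 somewhat more electrophilic than C9. It expected C6-C8 to be the shorter bond and C9-C10 the longer one.

Now to the calculation, starting with the energy. Numbers mean gas-phase electronic energy, measured from the separated molecules. Both energies and geometries rest on a neural network potential named OrbMol v2. The potential was fitted to ωB97M-V/def2-TZVPD. Energies and geometries both include a correction from a small network taught on similar steps at the potential's target DFT level.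

The two molecules face an activation barrier of 8.2 kcal/mol; the blind forecast of 9.0 kcal/mol for the barrier lay 0.8 kcal/mol too high. For the two sides as a whole, the step comes with a -29.0 kcal/mol reaction energy, between the separated, relaxed molecules of the two sides. The barrier comes from a single starting conformer.

Next come the bonds themselves, which is what a chemist wants to see in the drawing. Charges and Wiberg bond orders were taken from GFN2-xTB. The two new bonds show a C6-C8 bond order of 0.27 in the transition state and a C9-C10 bond order of 0.29. The alkene bond shows a C8-C10 bond order of 1.52. Around C6 the ring has a C6-N3 bond order of 1.21 and a C6-N1 bond order of 1.25. Around C9 it has an N5-C9 bond order of 1.22 and a C9-N7 bond order of 1.25. The two nitrogen pairs show an N3-N5 bond order of 1.56 and an N7-N1 bond order of 1.51.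

What about the distances? The product side has C6-C8 at 1.56 Å at the path's end and a C9-C10 distance of 1.55 Å at the product end. The saddle point has C6-C8 measuring 2.19 Å at the saddle, and the guess of 2.21 Å for C6-C8 was 0.02 Å too long. The partner bond comes in with C9-C10 at 2.15 Å at the saddle. The guess of 2.28 Å for C9-C10 ended up 0.13 Å too long.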